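`C[Si:6](C)(C)[C@@H:7]1[CH:3]=[CH:4][CH:2]=[C:9]1F>>C[Si:6](C)(C)[C:9]1(F)[CH:7]=[CH:3][CH:4]=[CH:2]1`

`C[Si:6](C)(C)[C@@H:7]1[CH:3]=[CH:4][CH:2]=[C:9]1c1ccco1>>C[Si:6](C)(C)[C:9]1(c2ccco2)[CH:7]=[CH:3][CH:4]=[CH:2]1`

The pair shown is made of two reactions of a single class: from left to right as drawn, a [1,5]-sigmatropic shift of a silyl group around a cyclopentadiene ring each time.

The fluoro member and the 2-furyl member differ in one group, the one on C9: a fluorine atom in the fluoro member, a 2-furyl ring in the 2-furyl member. The left-hand side of each reaction is a cyclopentadiene in which the ring carbon C7 bears one hydrogen atom and the trimethylsilyl group, attached through Si6. C9 is bonded to C7 and is joined to C2 by a ring double bond; the other ring double bond lies between C3 and C4. The right-hand side is a cyclopentadiene in which C9 is the saturated ring carbon and bears both Si6 and the varied group. In both members, Si6-C9 forms and Si6-C7 breaks. C7-C3 and C2-C4 each rise to a double bond; C9-C2 and C4-C3 each drop to a single bond. The varied group stands directly on C9, an end of the new silicon-carbon bond, on both sides of the reaction. On the left-hand side it is next to C7, the carbon bonded to Si6; on the right-hand side it shares C9 with Si6.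

Which member has the lower, that is the more negative, reaction energy is said only for differences above 1.0 kcal/mol; the reaction energies compared are electronic ones, from the single level B3LYP-D3(BJ)/def2-SVP; for both members the reaction energy is taken between the reactant and the product, each at its lowest located minimum, right-hand side less left-hand side; structures are not part of the comparison: reactants and products are the gas-phase ones in both media.

In the gas phase, 8.9 kcal/mol is computed as the reaction energy of the fluoro member, 7.5 kcal/mol as that of the 2-furyl member; the two differ by 1.4 kcal/mol, with the 2-furyl member the lower.

The fluoro member's reaction energy in a conductor-like polarizable continuum model of toluene amounts to 8.6 kcal/mol, the 2-furyl member's to 7.6 kcal/mol: too close to call, the difference being 1.0 kcal/mol.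

The difference, the 2-furyl member's reaction energy less the fluoro member's, is what a formal exchange would cost or give: the 2-furyl member's reaction forwards together with the fluoro member's backwards.

The fluoro member's reaction energy shifts by -0.3 kcal/mol between the gas phase and the conductor-like model of toluene; the 2-furyl member's shifts by +0.1 kcal/mol: the difference goes from -1.4 kcal/mol to -1.0 kcal/mol, a change of 0.4 kcal/mol.

The count for this class covers 127 pairs built from 106 reactions: one reaction energy shifts by 0.1 kcal/mol and a pair's difference by 0.2 kcal/mol (median sizes); in eight pairs out of ten the difference changes by 0.3 kcal/mol at most; a lower member is named in the gas phase in 108 pairs; in the conductor-like model of toluene that member stays lower in 105, gives way in none, and the call is too close in 3; this pair is part of that count.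

On a further pair from this class, estimate the difference in the conductor-like model of toluene by the one in the gas phase; eight times out of ten the two lie within 0.3 kcal/mol; in 105 of the 108 ranked pairs the lower member stays the same; here the difference is no steadier than a single reaction energy, whose median shift is 0.1 kcal/mol against 0.2 kcal/mol; the counts compare one setting with the other and give no verdict on the continuum model.

Carried over unchanged, this pair's difference would be off by 0.4 kcal/mol, outside the 0.3 kcal/mol allowed; and a ranking is possible in the gas phase (the 2-furyl member lower) but not in the conductor-like model of toluene.

How often such an estimate holds was counted on some computed cases of the class; for further cases it may hold less often.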